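`COC/[N:6]=[C:3](\C)[O:1][C:8](C)=O>>COC[N:6]([C:3](C)=[O:1])[C:8](C)=O`

`CC(C)C/[N:6]=[C:3](\C)[O:1][C:8](C)=O>>CC(C)C[N:6]([C:8](C)=O)[C:3](C)=[O:1]`

Each of the two reactions drawn here, read from left to right, is a Mumm rearrangement.

The single change between the two structures lies on N6, which carries a methoxymethyl group in the methoxymethyl member and an isobutyl group in the isobutyl member. Each of these groups is joined to N6 through a methylene carbon; beyond it the methoxymethyl group continues with an ether oxygen and a methyl group, the isobutyl group with a carbon bearing two methyl groups. In each reactant C3 carries a methyl group, is double-bonded to N6 and single-bonded to O1, and O1 in turn carries an acetyl group, whose carbonyl carbon is C8. In both reactions N6-C8 forms and O1-C8 breaks, so the acetyl group passes from O1 to N6. In the same step C3-N6 drops to a single bond and C3-O1 rises to a double bond. The varied group stands directly on an atom that gains a bond, and its own bonds are unchanged in the drawing. Each product is an imide: N6 bears two acetyl groups, one built on C3 and O1, the other on C8, beside the methoxymethyl group in the one member and the isobutyl group in the other.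

The zero of both barriers is the reactant at its lowest located minimum; one set of geometries, from B3LYP-D3(BJ)/def2-SVP, serves both kinds of energy, and the harmonic frequencies come from there too; a gap is called only where it is larger than 1.0 kcal/mol; the barriers are given at B3LYP-D3(BJ)/def2-SVP, in the gas phase, all of them; 298.15 K and 1 atm, ideal gas, are the conditions of the free energies. In electronic energy the barrier is 16.4 kcal/mol for the methoxymethyl member and 18.3 kcal/mol for the isobutyl member: the two lie 1.9 kcal/mol apart, and the methoxymethyl member has the lower barrier. For the methoxymethyl member the barrier in free energy is 17.1 kcal/mol, for the isobutyl member it is 17.8 kcal/mol; the gap, 0.7 kcal/mol, is too close to call. With the change of the kind of energy the methoxymethyl member's barrier moves by +0.7 kcal/mol and the isobutyl member's by -0.5 kcal/mol; the gap, the isobutyl member's barrier less the methoxymethyl member's, goes from +1.9 kcal/mol to +0.7 kcal/mol: a move of 1.2 kcal/mol. Across 141 counted pairs of 117 reactions in this class, the median size of a barrier's move is 0.3 kcal/mol, that of a gap's move 0.3 kcal/mol; 0.6 kcal/mol or less is the move of eight gaps in ten; 74 of the pairs have a gap that is called in electronic energy: in free energy the order is kept in 69 of these, turned round in none and too close to call in 5; this pair is one of those counted. With a further pair of the class in view, what the gap is in electronic energy serves as the estimate in free energy, and eight of ten stay within 0.6 kcal/mol of that; a barrier's own median move, 0.3 kcal/mol, does not exceed a gap's 0.3 kcal/mol; what is counted is what the change of the kind of energy does to a pair's gap, not the error of the harmonic treatment. For this pair the gap's move is 1.2 kcal/mol: beyond the 0.6 kcal/mol that covers eight cases of ten; and the order that is called in electronic energy cannot be called in free energy.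

How often such an estimate holds was counted on some computed cases of the class; for further cases it may hold less often.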